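`C[Se:6]c1ccccn1.CC(C)[C:8](=[O:1])[O:7][OH:3]`

Se6 carries a methyl group and a pyridine ring, bonded through the ring carbon next to the nitrogen. In the peracid, C8 carries an isopropyl group, the carbonyl oxygen O1 and the peroxy oxygen O7; O7 is bonded to O3, and O3 carries H3. The step is drawn as `C[Se:6]c1ccccn1.CC(C)[C:8](=[O:1])[O:7][OH:3]>>C[Se@@:6](c1ccccn1)=[O:3].CC(C)[C:8]([OH:1])=[O:7]`. The step drawn here, read from left to right, is an oxidation of a selenide to the selenoxide by a peracid.

Four drawn bonds are involved: Se6-O3 forms, O3-O7 breaks, O3-H3 breaks and H3-O1 forms. So two bonds form and two break. On the acid side, O7-C8 rises to a double bond and C8-O1 drops to a single bond. The methyl group and the pyridine ring stay on Se6, and the isopropyl group stays on C8. The saddle point and the minima on both sides were optimised at B3LYP-D3(BJ)/def2-SVP in the gas phase; every other level is a single point on those geometries. How high is the barrier at each level, and what energy separates the two ends of the path? How far do these numbers differ from level to level?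

Unless something else is named, an energy here is an electronic energy at B3LYP-D3(BJ)/def2-SVP in the gas phase and a barrier is counted from the complex of the two partners. The level of the optimisation yields a barrier that comes to 12.6 kcal/mol in electronic energy above the complex of the two partners at B3LYP-D3(BJ)/def2-SVP in the gas phase. The first single point brings a barrier that comes to 10.5 kcal/mol in electronic energy above the complex of the two partners at B3LYP/def2-SVP//B3LYP-D3(BJ)/def2-SVP in the gas phase. A different functional on the same basis set gives a barrier that comes to 15.8 kcal/mol in electronic energy above the complex of the two partners at PBE0-D3(BJ)/def2-SVP//B3LYP-D3(BJ)/def2-SVP in the gas phase. That functional with another basis set has a barrier that comes to 14.6 kcal/mol in electronic energy above the complex of the two partners at PBE0-D3(BJ)/def2-TZVP//B3LYP-D3(BJ)/def2-SVP in the gas phase. The remaining single point arrives at a barrier that comes to 23.8 kcal/mol in electronic energy above the complex of the two partners at M06-2X/6-31G(d)//B3LYP-D3(BJ)/def2-SVP in the gas phase.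

Now the whole step, in the same order of levels. The optimisation level yields a reaction energy that comes to -37.1 kcal/mol in electronic energy between the minima at the two ends of the path at B3LYP-D3(BJ)/def2-SVP in the gas phase. The first single point brings a reaction energy that comes to -35.9 kcal/mol in electronic energy between the minima at the two ends of the path at B3LYP/def2-SVP//B3LYP-D3(BJ)/def2-SVP in the gas phase. The next two single points give a reaction energy that comes to -37.0 kcal/mol in electronic energy between the minima at the two ends of the path at PBE0-D3(BJ)/def2-SVP//B3LYP-D3(BJ)/def2-SVP in the gas phase and a reaction energy that comes to -40.4 kcal/mol in electronic energy between the minima at the two ends of the path at PBE0-D3(BJ)/def2-TZVP//B3LYP-D3(BJ)/def2-SVP in the gas phase. The remaining one arrives at a reaction energy that comes to -32.9 kcal/mol in electronic energy between the minima at the two ends of the path at M06-2X/6-31G(d)//B3LYP-D3(BJ)/def2-SVP in the gas phase.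

The barriers can now be set against the level of the optimisation, one single point at a time. For the first, from B3LYP-D3(BJ)/def2-SVP to B3LYP/def2-SVP//B3LYP-D3(BJ)/def2-SVP the barrier, counted from the complex of the two partners, falls by 2.1 kcal/mol; both barriers are in electronic energy in the gas phase. For the second, from B3LYP-D3(BJ)/def2-SVP to PBE0-D3(BJ)/def2-SVP//B3LYP-D3(BJ)/def2-SVP the barrier, counted from the complex of the two partners, rises by 3.2 kcal/mol; both barriers are in electronic energy in the gas phase. For the third, from B3LYP-D3(BJ)/def2-SVP to PBE0-D3(BJ)/def2-TZVP//B3LYP-D3(BJ)/def2-SVP the barrier, counted from the complex of the two partners, rises by 2.0 kcal/mol; both barriers are in electronic energy in the gas phase. For the fourth, from B3LYP-D3(BJ)/def2-SVP to M06-2X/6-31G(d)//B3LYP-D3(BJ)/def2-SVP the barrier, counted from the complex of the two partners, rises by 11.2 kcal/mol; both barriers are in electronic energy in the gas phase.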